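The azomethine imine `C[N+:9](=[CH2:2])[N-:6]C(=O)C(F)(F)F` carries a methyl group on N9, which also holds the methylene carbon C2 by a double bond, and a trifluoroacetyl group on N6. N9 bears the formal positive charge and N6 the formal negative charge. In the terminal alkyne `C1CC1[C:4]#[CH:3]`, C3 carries only hydrogen, while C4 carries the cyclopropyl ring. C2 and N6 are the ends that bind, and each of them can meet either alkyne carbon. In the substituted carbon at nitrogen path, `C[N+:9](=[CH2:2])[N-:6]C(=O)C(F)(F)F.C1CC1[C:4]#[CH:3]>>C[N:9]1[CH2:2][CH:3]=[C:4](C2CC2)[N:6]1C(=O)C(F)(F)F`, C2-C3 and N6-C4 form. In the substituted carbon at carbon path, `C[N+:9](=[CH2:2])[N-:6]C(=O)C(F)(F)F.C1CC1[C:4]#[CH:3]>>C[N:9]1[CH2:2][C:4](C2CC2)=[CH:3][N:6]1C(=O)C(F)(F)F`, C2-C4 and N6-C3 form. C4 thus sits beside N6 in one product and beside C2 in the other. In both products the carbon-carbon triple bond has become a double bond, and C2-N9 drops to a single bond.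

From the structures the forecaster reasoned that the trifluoroacetyl group would draw charge from N6 and leave the azomethine imine electron poor as a whole. Its empty orbital was expected to have the largest lobe on C2. The forecaster thought that the cyclopropyl group would act as a donor and polarize the occupied orbital of the alkyne toward C3. The pairing of C2 with C3 and of N6 with C4 should therefore be the favoured one. Positive character would develop on C4 in that pairing, and the forecaster reasoned that the cyclopropyl ring would stabilize it there. In the other pairing the positive character should fall on the unsubstituted C3 with no such help. The forecaster expected that the substituted carbon at nitrogen path would have the lower barrier by a moderate margin.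

What follows is electronic energy at ωB97M-V/def2-TZVP on geometries from B3LYP-D3(BJ)/def2-SVP in the gas phase, with each barrier counted from the separated molecules, wherever nothing else is named. The blind forecast that the substituted carbon at nitrogen path would have the lower barrier holds: the barrier in electronic energy above the separated molecules at ωB97M-V/def2-TZVP//B3LYP-D3(BJ)/def2-SVP in the gas phase on the substituted carbon at carbon path, 13.7 kcal/mol, is higher than that on the substituted carbon at nitrogen path, 9.9 kcal/mol. As for the size of the gap, the blind forecast of 3.0 kcal/mol for the gap by which the substituted carbon at nitrogen path would lie below the other, both barriers taken in electronic energy above the separated molecules at ωB97M-V/def2-TZVP//B3LYP-D3(BJ)/def2-SVP in the gas phase, came out 0.8 kcal/mol too small, which counts as a hit.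

The bonds at each transition state come next. By bond order is meant the Wiberg bond order in the IAO basis, at B3LYP-D3(BJ)/def2-SVP. Along the substituted carbon at nitrogen path the bonds to watch are C2-C3 and N6-C4. C2-C3 has covered 41% of the way to its product bond order at the transition state of the substituted carbon at nitrogen path, and N6-C4 has covered 12% of the way to its product bond order. At the transition state of the substituted carbon at nitrogen path, N6-C4 is less advanced than C2-C3. The rival path joins the same ends to the opposite alkyne carbons, through C2-C4 and N6-C3. C2-C4 has covered 32% of the way to its product bond order at the transition state of the substituted carbon at carbon path, and N6-C3 has covered 23% of the way to its product bond order.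

With both paths in view, the substituted carbon at nitrogen path is favoured over the substituted carbon at carbon path, of the paths computed. In numbers, the barrier in electronic energy above the separated molecules at ωB97M-V/def2-TZVP//B3LYP-D3(BJ)/def2-SVP in the gas phase of the substituted carbon at nitrogen path lies 3.8 kcal/mol below that of the substituted carbon at carbon path.

How do the two transition states compare in overall progress? The mean share of their change in bond order that the two forming bonds have made at the transition state of the substituted carbon at carbon path, 27%, and that at the transition state of the substituted carbon at nitrogen path, 26%, are about the same. As for the position along the path, the transition state is early in both paths. In the balance between the two forming bonds, the synchronicity at the transition state of the substituted carbon at carbon path, 0.84, is larger than that at the transition state of the substituted carbon at nitrogen path, 0.45. The two products stand apart as well: the reaction energy in electronic energy between the separate, relaxed molecules of the two sides at ωB97M-V/def2-TZVP//B3LYP-D3(BJ)/def2-SVP in the gas phase on the substituted carbon at carbon path, -58.0 kcal/mol, is higher than that on the substituted carbon at nitrogen path, -59.2 kcal/mol. A second pair of barriers closes the comparison: the barrier in electronic energy above the separated molecules at B3LYP-D3(BJ)/def2-SVP in the gas phase on the substituted carbon at nitrogen path, 3.2 kcal/mol, is lower than that on the substituted carbon at carbon path, 8.0 kcal/mol.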